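The bonds to make and break are read off the drawn reaction, `N#CC/[N:7]=[CH:3]/[CH:8]=[CH:4]\[CH3:6]>>N#CC[NH:7]/[CH:3]=[CH:8]\[CH:4]=[CH2:6]`: H6-N7 forms and H6-C6 breaks. As drawn, from left to right, this step is a [1,5] sigmatropic shift of hydrogen from a methyl group, cis to the imine carbon and facing the lone pair of nitrogen, to the nitrogen of a 1-azadiene, giving a dienamine. The reactant is an open-chain molecule. N7 carries a cyanomethyl group and a double bond to C3. C3 bears one hydrogen and is joined by a single bond to C8; C8, also with one hydrogen, has a double bond to C4, and C4 bears one hydrogen and the methyl carbon C6, which holds H6. In the product C6-C4 rises to a double bond, as does C8-C3, while C4-C8 and C3-N7 each drop to a single bond. N7 now bears the former H6, the cyanomethyl group and C3, and C6 is a terminal methylene carbon with two hydrogens. Geometries from B3LYP-D3(BJ)/def2-SVP; on them electronic energies in the gas phase, barriers from the reactant at its lowest located minimum. At M06-2X/def2-TZVP this step's barrier is 29.7 kcal/mol, at ωB97M-V/def2-TZVP 30.4 kcal/mol: a move by +0.7 kcal/mol. In its class 193 steps are computed alike, median move +0.5 kcal/mol; between +0.2 kcal/mol and +0.8 kcal/mol fall eight of ten moves: this step lies inside that span. For a next step computed alike, put the ωB97M-V/def2-TZVP barrier at the M06-2X/def2-TZVP barrier plus the class's median, allowance 0.3 kcal/mol: it held in eight of ten or more of these steps. Left as they are, this step's two barriers are 0.7 kcal/mol apart; the sum with the median, 30.2 kcal/mol, is 0.2 kcal/mol off, within the allowance. The 193 steps counted do not include this step.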